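`C[CH2:7][C:5](=O)[C:9](N)=[C:6]=N`

An amino group sits on C9 and a ketone carbonyl sits on its neighbour C5 in this step, written in full as `C[CH2:7][C:5](=O)[C:9](N)=[C:6]=N>>[H]/N=[C:6]1\[C:5](=O)[C:9]1(N)[CH2:7]C`. A class means here the same pattern of bonds that form, break or change their order, between the same elements; its members are steps of two public data sets, computed anew. The reactant, `C[CH2:7][C:5](=O)[C:9](N)=[C:6]=N`, is one neutral open-chain molecule with no ring and no formal charges. C7 is the methylene carbon of an ethyl group, with a methyl group and two hydrogens on it, and it is bonded to the ketone carbon C5. C5 holds its oxygen by a double bond and has C7 and C9 as its two carbon neighbours. C9 carries the amino group, is bonded to C5 and has a double bond to C6. C6 is the middle carbon of a ketenimine unit, double-bonded to C9 on one side and to a nitrogen bearing one hydrogen on the other, and it carries no hydrogen and no further group. C9 stands between C5 and C6, and those two share no bond in the reactant. Nothing enters or departs in this step: reactant and product are isomers. C7-C5 breaks and C7-C9 forms, which places the ethyl group on C9. C5-C6 forms, a new bond between two carbons that were unconnected. C9-C6 drops to a single bond. The product, `[H]/N=[C:6]1\[C:5](=O)[C:9]1(N)[CH2:7]C`, has a new three-membered ring of C5, C6 and C9: C5 bears the ketone oxygen, C6 bears the nitrogen as an imine with its one hydrogen, and C9 bears both the amino group and the ethyl group. Barriers from the minimum at the reactant end of the path, in electronic energy, in the gas phase, on geometries optimised at B3LYP-D3(BJ)/def2-SVP. 76.8 kcal/mol at B3LYP/def2-SVP, 76.5 kcal/mol at B3LYP-D3(BJ)/def2-SVP: this step's barrier moves by -0.3 kcal/mol between the two. That move has a median of -0.5 kcal/mol in its class (256 steps computed alike) and runs from -1.8 kcal/mol to +0.2 kcal/mol in eight of ten: this step lies inside that span. The class's median move, -0.5 kcal/mol, is small: what counts on a next step of this class computed alike is the allowance: the barrier at B3LYP/def2-SVP with the median added came within 1.3 kcal/mol of the barrier at B3LYP-D3(BJ)/def2-SVP in eight of ten or more of these steps. On this step itself 76.8 kcal/mol with the median added gives 76.3 kcal/mol, 0.2 kcal/mol from the 76.5 kcal/mol at B3LYP-D3(BJ)/def2-SVP: within that allowance; without the median added the miss is 0.3 kcal/mol; this step is one of the 256 steps counted.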